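I start at the reactant end of the path and read the structures. The whole change is drawn as `COC/[CH:5]=[CH:8]/[CH2:1][Si:7](F)(F)F>>COC[C@@H:5]([CH:8]=[CH2:1])[Si:7](F)(F)F`. I take the left side. Si7 carries three fluorine atoms and one carbon, C1. C1 is a methylene carbon, joined to C8. C8 is double-bonded to C5, and C5 carries the methoxymethyl group.

Now the right side. Si7 still carries its three fluorine atoms, but its carbon is C5. C5 bears Si7, the methoxymethyl group, C8 and one hydrogen, so it is a stereocentre. C8 and C1 make up a vinyl group, with C1 as its methylene end.

The step drawn here, read from left to right, is a 1,3-silyl shift of an allylsilane.

I write down the bookkeeping. Si7-C5 forms. Si7-C1 breaks. C1-C8 rises to a double bond. C8-C5 drops to a single bond. The silicon goes from one end of the three-carbon chain C1, C8, C5 to the other end. Left and right are isomers: nothing enters and nothing leaves.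

What I want from the path is the place of its top, the height of that top, and the energy gap between its two ends. I fix my terms now: what follows is electronic energy at B3LYP-D3(BJ)/def2-SVP in the gas phase, with each barrier counted from the minimum at the reactant end of the path, wherever nothing else is named. The bond orders are of Wiberg's kind, in the IAO basis and the charges are IAO charges.

I keep my eye on Si7 and the two carbons in play, C5 and C1. The point at 3% of the stretch of the path in which the bonds change has an electronic energy at B3LYP-D3(BJ)/def2-SVP in the gas phase of 24.9 kcal/mol above the minimum at the reactant end of the path, with 2.76 Å for Si7-C5 (bond order 0.06), 1.87 Å for Si7-C1 (0.79).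

Where does the transition state lie? The transition state is reached at 55% of the stretch of the path in which the bonds change.

How high does it stand? In the calculation the climb comes out as a barrier that comes to 44.5 kcal/mol above the minimum at the reactant end of the path, in electronic energy at B3LYP-D3(BJ)/def2-SVP in the gas phase. Beside it I place a barrier that comes to 45.6 kcal/mol above the minimum at the reactant end of the path, in electronic energy at ωB97M-V/def2-TZVP//B3LYP-D3(BJ)/def2-SVP in the gas phase.

Is that transition state early, central or late? At the transition state the two forming and breaking bonds stand, on average, at 49% of their change in bond order; under 40% counts as early and over 60% as late, so it is central; the per cent of the stretch measures something else, the place on the way.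

I turn to the other side of the top, to Si7 with C5 and C1. The point at 76% of the stretch of the path in which the bonds change has an electronic energy at B3LYP-D3(BJ)/def2-SVP in the gas phase of 35.4 kcal/mol above the minimum at the reactant end of the path, with 1.96 Å for Si7-C5 (bond order 0.61), 2.40 Å for Si7-C1 (0.17).

The point at 76% of that stretch is not the path's end: its energy stands 35.4 kcal/mol above the minimum at the product end of the path. The calculation finds a 0.0 kcal/mol reaction energy between the minima at the two ends of the path, in electronic energy at B3LYP-D3(BJ)/def2-SVP in the gas phase.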